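Here is the step you asked about: `[Pd+:6](<-[OH:4][B-:5](O)([c:2]1ccc(cc1)F)O)(<-[P:1](c1ccccc1)(c1ccccc1)c1ccccc1)[c:3]1ncc(C(=O)Nc2ccc(cc2OC)OC)nc1>>[Pd:6]([c:3]1cnc(C(Nc2ccc(OC)cc2OC)=O)cn1)(<-[P:1](c1ccccc1)(c1ccccc1)c1ccccc1)(<-[OH:4][B:5](O)O)[c:2]1ccc(cc1)F`. Start at the fluorine on the fluorophenyl ring and walk inward. The carbon across that ring from the fluorine is C2, and it sits on boron B5. B5 also holds two hydroxyl groups and a third oxygen, O4. That oxygen keeps its own hydrogen and gives both electrons to the metal, Pd6. The drawing marks B5 with a negative charge and Pd6 with a positive one, and both marks are gone at the end of the arrow. Pd6 carries triphenylphosphine through P1. Pd6 also holds C3 of a pyrazine ring, and that ring carries an amide whose nitrogen leads to a dimethoxyphenyl group.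

The group that moves is the fluorophenyl ring, and the end of the arrow shows it on Pd6, with boric acid held through O4. The step is an aryl transfer from boron to palladium (a transmetalation). The bond Pd6-C2 is completed, and C2-B5 is lost. The neural network potential OrbMol v2 produced the coordinates and energies.

Where does C2 sit before the transfer begins? C2 already touches Pd6 at the start, though the drawing shows no bond between the two. How do the groups stand around Pd6 in the transition state? At the top of the barrier C2 stands opposite P1, and O4 opposite C3. How far has the ring travelled by then? At the top of the barrier Pd6-C2 comes to 2.15 Å; it is 2.31 Å in the starting form and 2.04 Å in the final form. In the starting form C2-B5 is 1.65 Å, at the top of the barrier 1.97 Å. What happens around boron along the way? The sum of the three oxygen-boron-oxygen angles at B5 reads 341° at the top of the barrier, against 329° in the starting form and 360° in the final form. In the starting form B5-O4 is 1.56 Å, at the top of the barrier 1.49 Å, in the final form 1.39 Å. And what do the bonds and angles at the metal do? The angle C3-Pd6-C2 is 104° in the starting form, 92° at the top of the barrier and 85° in the final form. Pd6-O4 runs from 2.13 Å in the starting form to 2.15 Å at the top of the barrier. Pd6-C3 stays at 1.96 Å throughout.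

What does the step cost in energy? The zero is the starting minimum, with gas-phase electronic energy. The path from the starting form takes a climb of 12.1 kcal/mol to the saddle point. A single initial conformer underlies the barrier. Counted from the start, the final form is 8.3 kcal/mol lower. The potential imitates ωB97M-V with def2-TZVPD. The final form then faces a barrier of 20.4 kcal/mol for the way back. The other steps of the cycle were not computed.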